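I write the step down as drawn: `CS(=O)(=O)[N:1]=[N+:6]=[N-:5].C[C:8]#[C:4]Br>>CS(=O)(=O)[n:1]1[n:6][n:5][c:8](C)[c:4]1Br`.

I read the left partner. N1 is bonded to sulfur, and that sulfur carries two oxygens and a methyl group. N6 stands next to N1. It is the middle nitrogen and bears the formal plus charge. N5 is the terminal nitrogen and bears the formal minus charge. Now the right partner. C4 carries the bromine. C8 carries a methyl group. A triple bond joins C4 and C8.

Next I compare this with the right side of the arrow. N1-C4 forms. N5-C8 forms. So the nitrogen with the sulfonyl group meets the carbon with the bromine, and the terminal nitrogen meets the carbon with the methyl group. The product has a five-membered ring. I walk round it: N1, N6, N5, C8, C4, and back to N1. That makes three nitrogens in a row and two carbons. N6 gains no bond to carbon. It stands between N1 and N5 in the ring. C4 and C8 are ring neighbours. The bromine stays on C4. The methyl group stays on C8. The sulfonyl group stays on N1. Nothing leaves. Every atom of the two partners is in the product. That is my inventory, and I commit to it.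

As drawn, from left to right, this step is a 1,3-dipolar cycloaddition of an azide to an alkyne.

Now I need my ground rules for the path. Unless the sentence names something else, read every energy as electronic energy at B3LYP-D3(BJ)/def2-SVP in the gas phase and every barrier as measured from the complex of the two partners. For the bonds, the bond orders are of Wiberg's kind, in the IAO basis. Along the path the bonds change in one stage. I keep my eye on two pairs of atoms, N1 with C4 and N5 with C8. Once 3% of the stretch of the path in which the bonds change lies behind, the electronic energy at B3LYP-D3(BJ)/def2-SVP in the gas phase has come to 20.0 kcal/mol above the complex of the two partners; N1-C4 measures 2.47 Å (bond order 0.07), N5-C8 measures 2.49 Å (0.07).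

Where does the transition state lie? The transition state lies at 29% of the stretch of the path in which the bonds change. How high is the barrier? The calculation gives a barrier that comes to 26.6 kcal/mol above the complex of the two partners, in electronic energy at B3LYP-D3(BJ)/def2-SVP in the gas phase. Beside it stands a barrier that comes to 30.5 kcal/mol above the complex of the two partners, in electronic energy at ωB97M-V/def2-TZVP//B3LYP-D3(BJ)/def2-SVP in the gas phase.

How far have the bond changes come at the transition state? Judged by how far the bond changes have come at the transition state, 22% on average (under 40% early, over 60% late), the transition state is early; the per cent of the stretch says where it lies on the way, which is another measure. What do N1-C4 and N5-C8 show at that point? Once 29% of the stretch of the path in which the bonds change lies behind, the electronic energy at B3LYP-D3(BJ)/def2-SVP in the gas phase has come to 26.6 kcal/mol above the complex of the two partners; N1-C4 measures 2.22 Å (bond order 0.25), N5-C8 measures 2.16 Å (0.30).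

Looking onward, the point at 29% of that stretch is not the path's end: its energy stands 81.9 kcal/mol above the minimum at the product end of the path. In the calculation, the step comes to a reaction energy of -55.3 kcal/mol between the minima at the two ends of the path, in electronic energy at B3LYP-D3(BJ)/def2-SVP in the gas phase.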